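Question: in `C[Se@:6](=[O:3])[C@:2](C)(c1ccc([N+](=O)[O-])cc1)[CH3:9]>>C[Se:6][OH:3].C[C:2](c1ccc([N+](=O)[O-])cc1)=[CH2:9]`, which of the bonds H9-O3, H9-C9 and C2-Se6 are made, which are broken, and what sits at the reacting atoms?

As drawn, from left to right, this step is a selenoxide syn elimination.

H9-O3 forms, and H9-C9 and C2-Se6 break. The reactant `C[Se@](=O)C(C)(C)c1ccc([N+](=O)[O-])cc1` is a single molecule in which Se6 has three partners: a methyl group, O3 through a drawn double bond, and C2. Besides Se6, C2 bears two methyl groups and a benzene ring, and that ring carries a nitro group para to C2. One of the two methyl groups is C9, which holds H9 among its three hydrogens, and C2 itself holds no hydrogen. O3 stands on Se6 and C9 stands on C2, so the two ends of C2-Se6 carry the two atoms between which H9 passes. With C2 and Se6 parted, C9-C2 rises to a double bond and Se6-O3 drops to a single bond. At the saddle point the reacting atoms H9, O3, Se6, C2 and C9 form a ring of five atoms. Two molecules come out of the step. In `C[Se:6][OH:3]`, Se6 bears its methyl group and O3, and O3 bears the former H9. The other product is the alkene `[CH2:9]=[C:2](C)c1ccc([N+](=O)[O-])cc1`, where C9 is a methylene end and C2 bears the remaining methyl group and the nitro-substituted ring.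

The geometries are those optimised in the gas phase, and a solvent model enters by single-point energies on them; each barrier stands above the reactant at its lowest located minimum; all barriers rest on electronic energies from B3LYP-D3(BJ)/def2-SVP. This step has a barrier of 14.1 kcal/mol in the gas phase and one of 15.2 kcal/mol in a conductor-like polarizable continuum model of toluene, a shift of +1.1 kcal/mol with the change of medium. Looking at all 134 counted steps of this class, a median shift of +1.1 kcal/mol is found, and a span of +0.4 kcal/mol to +1.5 kcal/mol for eight of ten; this step is one of the counted; it lies within that span. When a further step of the class is taken up, its barrier in the gas phase plus 1.1 kcal/mol stands for the one in the conductor-like model of toluene, the margin being 0.7 kcal/mol, the farthest that the span runs from its median; such a margin leaves the continuum model's own error aside; the margin of this class is larger than half of its median shift (0.7 kcal/mol against 1.1 kcal/mol): in eight of ten counted steps the barrier shifts the same way, by +0.4 kcal/mol at one end and +1.5 kcal/mol at the other. Put to this step, the rule gives 14.1 kcal/mol plus 1.1 kcal/mol, or 15.2 kcal/mol: to the tenth the barrier computed in the conductor-like model of toluene; with nothing added the gap would be 1.1 kcal/mol. With the geometries unchanged, a better level, ωB97M-V/def2-TZVP, gives this step a gas-phase barrier of 24.5 kcal/mol.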